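`N#Cc1ccc([NH2+:7][C:3](=C(Cl)Cl)[O-:4])cc1.[OH2:5]`

Read as drawn, the first molecule carries a positive formal charge on N7 and a negative one on O4. N7 bears H7, a second hydrogen, C3, and a benzene ring with a cyano group para to N7. C3 bears O4 and is double-bonded to a carbon that holds two chlorine atoms. The second molecule is one water, made up of O5, H5 and an unnamed hydrogen. The reaction as drawn is `N#Cc1ccc([NH2+:7][C:3](=C(Cl)Cl)[O-:4])cc1.[OH2:5]>>N#Cc1ccc([NH:7][C:3](=C(Cl)Cl)[OH:4])cc1.[OH2:5]`.

The step drawn here, read from left to right, is a proton transfer step of an addition of a nitrogen nucleophile to a heterocumulene (the proton moves in the zwitterion over one relay molecule).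

Setting the two sides against each other, H7 moves from N7 to O5, and H5 moves from O5 to O4. Two bonds form, H7-O5 and O4-H5, and two break, H7-N7 and O5-H5. O5 therefore holds two hydrogens on each side of the arrow, and the water on the right is a different set of atoms from the water on the left. On the right, N7 and O4 carry no formal charge, O4 is a hydroxyl oxygen on C3, and the double bond at C3 stands on both sides.

The drawing gives the two ends alone; the path between them belongs to the calculation. What follows is electronic energy at B3LYP-D3(BJ)/ma-def2-SVP (with p functions on hydrogen) in a conductor-like polarizable continuum model of water wherever nothing else is named, with each barrier counted from the complex of the two partners; the geometries were optimised in that medium too. The bond orders are of Wiberg's kind, in the IAO basis and the charges are IAO charges.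

Starting from the reactant end, the atoms to look at are H7 and H5. 2% into the stretch of the path in which the bonds change, the electronic energy at B3LYP-D3(BJ)/ma-def2-SVP (with p functions on hydrogen) in a conductor-like polarizable continuum model of water stands at 0.8 kcal/mol above the complex of the two partners; H7-O5 is 1.62 Å long (bond order 0.16), O4-H5 is 1.70 Å long (0.13), H7-N7 is 1.07 Å long (0.71), O5-H5 is 0.99 Å long (0.74).

Where does the transition state lie? The transition state comes at 41% of the stretch of the path in which the bonds change. The climb to that point amounts to a barrier of 5.8 kcal/mol in electronic energy above the complex of the two partners at B3LYP-D3(BJ)/ma-def2-SVP (with p functions on hydrogen) in a conductor-like polarizable continuum model of water. Beside it stands a barrier of 6.9 kcal/mol in electronic energy above the complex of the two partners at ωB97M-V/def2-TZVP//B3LYP-D3(BJ)/ma-def2-SVP (with p functions on hydrogen) in a conductor-like polarizable continuum model of water.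

How far have the bond changes come at that point? Judged by how far the bond changes have come, the transition state is early. And how do the two bonds at H7 compare there? At the transition state, H7-O5 and H7-N7 are about equally far along. What of the two bonds at H5, O4-H5 and O5-H5: do they change one after the other, or in concert? Along the path O4-H5 and O5-H5 change together. The path has a single stage.

Past the transition state, the same two hydrogens, H7 and H5, are the atoms to look at. 50% into the stretch of the path in which the bonds change, the electronic energy at B3LYP-D3(BJ)/ma-def2-SVP (with p functions on hydrogen) in a conductor-like polarizable continuum model of water stands at 3.9 kcal/mol above the complex of the two partners; H7-O5 is 1.05 Å long (bond order 0.62), O4-H5 is 1.33 Å long (0.37), H7-N7 is 1.52 Å long (0.24), O5-H5 is 1.16 Å long (0.49). At 50% of that stretch the path is not yet at its end: the energy there lies 17.5 kcal/mol above the minimum at the product end of the path. The calculation finds a reaction energy of -13.6 kcal/mol in electronic energy between the minima at the two ends of the path at B3LYP-D3(BJ)/ma-def2-SVP (with p functions on hydrogen) in a conductor-like polarizable continuum model of water.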